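How high is the barrier to turning the amide in this compound, the question I keep coming back to when I look at its shape? Here is the drawing: `Clc1cccc([C@H]2CN[C@@H:6]([C:5]([N:1]3[CH2:2]c4ccccc4[CH2:3]3)=[O:4])C2)c1`

Start on the left of that line and you meet a benzene ring with a chlorine on it, joined through a meta position to a saturated five-membered ring that holds a free amine nitrogen. That ring carries two stereocentres: the carbon bearing the chlorophenyl group, and C6, which bears the carbonyl carbon C5 with its oxygen O4. On the far side of C5 sits N1, the nitrogen of an isoindoline, a second five-membered ring fused to a benzene ring. Its two methylene groups, C2 and C3, are the groups on N1, and they look alike on paper. The isoindoline is symmetric, so only the atom labels tell the two forms apart.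

No bond forms or breaks: this is a rotation around the bond from carbon to nitrogen in a tertiary amide. The whole isoindoline swings as a unit about C5-N1, carrying its fused benzene ring with it, while the chlorophenyl ring and the amine ring stay put on the carbonyl side. Behind both energies and geometries stands a neural network potential named OrbMol v2.

The drawing leaves several things open. Which methylene faces O4 at each end of the motion? What path do the torsions take? How far does C5-N1 stretch at the top, and what does N1 do with its three bonds there? Do the neighbouring bonds at C5 take part? And how far apart do the two end forms lie?

Take the ends first. At the outset C2 stands on the side of O4, and at the finish C3 does. The torsion angle O4-C5-N1-C3 is about 180° at the outset, 65° at the top and about 0° at the finish. At the top the torsion O4-C5-N1-C2 comes to -57°; it is about 0° at the outset and about -175° at the finish. At the top both groups on N1 lean toward O4, one on each face of the carbonyl plane.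

Next, the moving bond and its nitrogen. C5-N1 comes to 1.44 Å at the top, against 1.35 Å at the outset and 1.35 Å at the finish. At the top the angle sum at N1 comes to about 335°; it is 360° at the outset and 360° at the finish.

The neighbours at C5 come last. C5-O4 goes from 1.22 Å through 1.21 Å at the top to 1.22 Å. At the outset C5-C6 is 1.53 Å, at the top 1.52 Å, at the finish 1.53 Å. OrbMol v2 approximates ωB97M-V with def2-TZVPD.

That leaves the energies of these three points. Barriers count from the starting form, in gas-phase electronic energy, unless noted. The path passes over a saddle point 17.4 kcal/mol above the start in electronic energy, and that same top gives a barrier of 18.4 kcal/mol in free energy (298 K, one atmosphere, low modes treated after Grimme). A single initial conformer stands behind the barrier. The end minus the start is 0.0 kcal/mol in electronic energy, too little to call one the lower. In free energy at 298 K the end lies at 0.8 kcal/mol against the start. Just one of the two ways over the top was followed.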